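The forecaster in this case had the two drawn structures, the bonds that change, the level and the medium, and what was to be estimated. It had no number of the calculation: no energy, no distance and no orbital. The reaction as drawn is `C/[N:2]=[N+:9](\C)[N-:4]c1cccc(F)c1.Cl[C:5]#[CH:3]>>C[N:2]1[N:9](C)[N:4](c2cccc(F)c2)[CH:3]=[C:5]1Cl`. The step drawn here, read from left to right, is a 1,3-dipolar cycloaddition of an azimine to an alkyne. Partner A is `C/[N:2]=[N+:9](\C)[N-:4]c1cccc(F)c1`, which bears N2, N4 and N9, and partner B is `[CH:3]#[C:5]Cl`, which bears C3 and C5.

In partner A the three nitrogens form a chain. N2 carries a methyl group and is doubly bonded to N9. N9 carries a methyl group and the formal positive charge, and N4 carries the formal negative charge and a fluorinated aryl ring. In partner B, C5 bears the chlorine, C3 bears the hydrogen, and a triple bond joins the two carbons. Two bonds form, N2-C5 and N4-C3, and a five-membered ring closes that holds all three nitrogens and both carbons. N2-N9 drops to a single bond in the product, and the ring has a double bond between C3 and C5.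

From these structures the forecaster reasoned that the anionic end of partner A would be a strong donor. It reasoned that partner A should have a small gap between its own frontier orbitals. The forecaster expected partner B to be only a modest acceptor, since its chlorine should withdraw by induction and also donate. The forecaster guessed a value for the barrier by weighing the two partners against each other.

For the forming bonds, the forecaster reasoned that the two ends of the chain should differ. The forecaster thought that the aryl ring would spread out the negative charge on N4. It expected N2 to be a compact attacking end and C5 to be the more electrophilic alkyne carbon because of the chlorine. It therefore expected N2-C5 to be the shorter of the two at the transition state, and it guessed a length for each. The forecaster concluded that both bonds would still be long beside their final lengths and that the transition state would be central.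

The calculation locates a saddle point with a single imaginary frequency of 337i cm-1, and along the path the bonds change in one stage. Among the frontier orbitals it places the HOMO of partner A at -5.6 eV at B3LYP-D3(BJ)/def2-SVP and the LUMO of partner A at -1.7 eV at B3LYP-D3(BJ)/def2-SVP. For the other molecule it places the HOMO of partner B at -7.5 eV at B3LYP-D3(BJ)/def2-SVP and the LUMO of partner B at 0.9 eV at B3LYP-D3(BJ)/def2-SVP. Across the two molecules, the gap from the HOMO of partner B to the LUMO of partner A at B3LYP-D3(BJ)/def2-SVP, 5.9 eV, is smaller than the gap from the HOMO of partner A to the LUMO of partner B at B3LYP-D3(BJ)/def2-SVP, 6.5 eV.

Now the energies. What follows is electronic energy with zero-point energy at ωB97M-V/def2-TZVP on geometries from B3LYP-D3(BJ)/def2-SVP in the gas phase wherever nothing else is named, with each barrier counted from the separated molecules. The step as a whole comes to a reaction energy in electronic energy with zero-point energy between the separate, relaxed molecules of the two sides at ωB97M-V/def2-TZVP//B3LYP-D3(BJ)/def2-SVP in the gas phase that comes to -67.8 kcal/mol. The climb to the saddle point comes out as a barrier of 13.5 kcal/mol in electronic energy with zero-point energy above the separated molecules at ωB97M-V/def2-TZVP//B3LYP-D3(BJ)/def2-SVP in the gas phase. The blind forecast of 16.0 kcal/mol for the barrier in electronic energy with zero-point energy above the separated molecules at ωB97M-V/def2-TZVP//B3LYP-D3(BJ)/def2-SVP in the gas phase came out 2.5 kcal/mol too high.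

The geometry of the saddle point comes next, one forming bond at a time. The optimised structure has N2-C5 at 2.20 Å at the transition state. The forecast of 2.18 Å for N2-C5 came out 0.02 Å too short, which counts as a hit. The other forming bond stands at N4-C3 at 2.18 Å. On this distance, the forecast of 2.32 Å for N4-C3 came out 0.14 Å too long, which counts as a hit. The path closes with N2-C5 at 1.40 Å at the product end of the path and N4-C3 at 1.44 Å.

Distances are one measure of progress and bond orders another. The charges are IAO charges and the bond orders are of Wiberg's kind, in the IAO basis, at B3LYP-D3(BJ)/def2-SVP. The saddle point carries an N2-C5 bond order of 0.30 at the transition state and an N4-C3 bond order of 0.30. Inside the partners, the same structure has an N2-N9 bond order of 1.35, a C5-C3 bond order of 2.47 and an N9-N4 bond order of 1.27. Bond by bond, N2-C5 has made 27% of its change in bond order, and N4-C3 has made 30% of its change in bond order. At the transition state, N4-C3 and N2-C5 are about equally far along, with a synchronicity of 0.95 at the transition state. On average the two forming bonds stand at 28% of their change in bond order at the transition state. For the shape of the saddle point as a whole, the blind forecast that the transition state would be central does not hold: the saddle point is early.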